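Reacting atoms of `C[C:5](C)([CH3:1])[C@H:4](N)[CH:6]=O`: C4 carries an amino group, one hydrogen and the aldehyde carbon C6, and it is drawn as a stereocentre; right next to it stands C5, a quaternary carbon with three methyl groups, one of them the labelled C1. The whole change as drawn: `C[C:5](C)([CH3:1])[C@H:4](N)[CH:6]=O>>C[C:5](C)=[CH:4]N.O=[CH:6][CH3:1]`. In this step a carbon-carbon bond forms, two carbon-carbon bonds break and a carbon-carbon single bond becomes a double bond; the steps of its class, steps that start from one molecule, taken from two public data sets and computed anew, all share this pattern of bonds between the same elements. In the steps of one class the same bonds change and the same ones share an atom; the members have at most 10 non-hydrogen atoms.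

Note to self, take the bonds by atom. The reactant is a single molecule, an amino aldehyde with a tert-butyl group on the carbon bearing the amino group. C5-C1 breaks and C1-C6 forms, so the methyl group C1 passes from the quaternary carbon to the aldehyde carbon. C4-C6 breaks, and that cuts the one molecule into two. C5-C4 rises to a double bond. At the saddle point the reacting atoms C1, C5, C4 and C6 form a ring of four atoms. What is new in the products: `C[C:5](C)=[CH:4]N` is an enamine, with a double bond C5-C4 between C5, now bearing two methyl groups, and C4, now bearing the amino group and one hydrogen; `[CH3:1][CH:6]=O` is acetaldehyde, with C6 now bearing C1 as its methyl group.

One level throughout, B3LYP-D3(BJ)/def2-SVP, gas phase, geometries and harmonic frequencies included; in this class one molecule passes through the saddle point; each barrier is taken from the minimum at the reactant end of the path. At absolute zero the vibrations still hold energy, the zero-point energy; its change up to the saddle point corrects the electronic barrier. This step's barrier: 78.4 kcal/mol in electronic energy, 76.2 kcal/mol with zero-point energy; the correction is -2.2 kcal/mol. 406 steps counted for the class: a median correction of -2.8 kcal/mol, four in five between -3.8 kcal/mol and -2.0 kcal/mol; this step's correction lies inside that range. On a further step of the class take 2.8 kcal/mol off the electronic barrier and keep a margin of 1.0 kcal/mol: that held in at least four of five counted steps. The rule's answer for this step is 75.6 kcal/mol, the calculated barrier 76.2 kcal/mol; they part by 0.6 kcal/mol: inside the margin.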